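`[Pd+:1]<-1(<-[n:6]2c(C3=[N:5]1C(CO3)(C)C)cccc2)[CH2:2][CH2:3]c1c(Cl)c(ccc1)CNn1c(nnn1)N`

Both sides of the step keep N5 and N6 on Pd1, and keep on C3 the aryl ring with its chlorine and its aminotetrazole arm. The step is this: `[Pd+:1]<-1(<-[n:6]2c(C3=[N:5]1C(CO3)(C)C)cccc2)[CH2:2][CH2:3]c1c(Cl)c(ccc1)CNn1c(nnn1)N>>[PdH+:1]<-1<-2(<-[n:6]3c(C4OCC(C)(C)[N:5]2=4)cccc3)<-[CH2:2]=[CH:3]1c1c(c(ccc1)CNn1c(nnn1)N)Cl`. As drawn, the step is a beta-hydride elimination at cationic palladium. Arrows mark ligand atoms that lend electrons to the metal, and neighbouring carbons with arrows are held side-on as one unit. OrbMol v2 (a neural network potential) supplied both geometries and energies. What sits on the metal? The ligands of Pd1 at the start include a pyridine-oxazoline. Though it is not drawn, at the start H3 and C3 are already held by Pd1, an agostic contact. By the drawing, Pd1-H3 forms, and C3-H3 breaks; C3 joins Pd1 as part of the bound alkene. At the start C2 stands across Pd1 from N6, at the end the former H3 from N5; forms with the ligands rearranged were not examined. The complex is a cation with one charge, treated without a counterion.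

The forecaster, given a note on the starting form, the drawing and the kind of step, and no number, reasoned that the stretched C3-H3 bond leaning on Pd1 had already paid much of the cost of bringing the hydrogen to the metal. It pictured only a short slide of H3 from C3 to Pd1, and judged that the electrophilic cationic metal, its vacant site held only by the agostic contact, made for a low barrier and a saddle point advanced in geometry. It took N5, opposite H3, for a fair donor that pushed somewhat against the developing hydride without severe cost, and considered N6 opposite C2 a comfortable place for the alkyl. It counted the aryl on C3 as a help, stabilising positive character there as the alkene developed, though it judged that the ortho chlorine twisted the ring and limited that gain. It gave the chlorine only a weak chance of competing for the metal and set aside the distant aminotetrazole arm unless that arm folded back. It therefore settled on a low barrier, with Pd1-H3 almost a true hydride bond and C3-H3 well stretched.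

OrbMol v2 aims to copy ωB97M-V/def2-TZVPD; a small network taught at this level on like steps corrected the electronic energies. The electronic energies contain no zero-point energy, while a hydrogen moves in this step. Counting starts at the first minimum, in gas-phase electronic energy, save where noted. The computation shows a saddle point 4.3 kcal/mol above the start in electronic energy. One starting conformer underlies the barrier. On the barrier in electronic energy the forecaster offered 5.5 kcal/mol, which is 1.2 kcal/mol too high.

The geometry comes next. C3-H3 is 1.19 Å at the start and 1.66 Å in the transition structure. For C3-H3 at the transition state the guess stood at 1.53 Å, 0.13 Å too short. Pd1-H3 passes from 1.54 Å in the transition state to 1.51 Å at the end. For Pd1-H3 at the transition state the guess stood at 1.60 Å, 0.06 Å too long. At the start Pd1-C3 is 2.27 Å, at the transition state 2.19 Å. C2-C3 is 1.49 Å at the start, 1.41 Å at the saddle and 1.37 Å at the end. Pd1-C2 measures 2.06 Å in the transition state, against 1.98 Å at the start and 2.18 Å at the end. Pd1-N6 is 2.19 Å at the start, 2.14 Å in the transition structure and 2.09 Å at the end. At the saddle point Pd1-N5 is 2.14 Å; it is 2.05 Å at the start and 2.19 Å at the end.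

Alongside stands a free energy barrier of 4.2 kcal/mol at 298 K and one atmosphere (low modes treated after Grimme). Thermal terms were taken from the potential without the correction. End minus start comes to -0.7 kcal/mol in electronic energy, and the two count as level. In free energy at 298 K, the end minus the start is -0.5 kcal/mol.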